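Look at this reaction with me: `C#CCSc1nc(nc2c1n(C)c(n2)SC[C:2]#[CH:7])Cl.C1C([N:8]=[N+:6]=[N-:3])CCCC1>>C(Sc1nc2nc(Cl)nc(SCC#C)c2n1C)[c:2]1[cH:7][n:3][n:6][n:8]1C1CCCCC1`.

The forecaster thought that this alkyne would be only weakly activated by the inductive pull of the thioether. It reasoned that the ring system would not be conjugated with the triple bond. What barrier should you look for, then? The forecaster expected one close to that of a simple alkyl azide with propyne. It argued that the azide would have to bend and the alkyne would have to distort before much bonding was repaid. It also reasoned that the partners would attract each other in the gas phase and that this attraction would be largely lost at the saddle point. That loss should add to the barrier, the forecaster judged. The cyclohexyl group next to the substituted carbon and its side chain was expected to cost a little more. The forecaster concluded with one figure for the barrier.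

Now find the atoms for yourself. C7 is the terminal alkyne carbon and bears a hydrogen, while its neighbour C2 bears the methylene group. N8 bears the cyclohexyl ring, N6 is the central nitrogen and N3 is the terminal one. Which bonds must you watch? C7-N3 and C2-N8 form. What lengths should they have at the transition state? The forecaster reasoned that the terminal carbon C7 could approach N3 closely. It expected the pairing of the substituted carbon C2 with N8 to be clearly the longer contact.

Now for the calculation.

In kind, the step is a cycloaddition of an azide to a terminal alkyne that gives the 1,5-triazole.

Structures and energies were obtained with OrbMol v2, which is a neural network potential. The potential was fitted to ωB97M-V with def2-TZVPD. A small network taught on like steps at the potential's target DFT level corrected both geometries and energies.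

For this case, counting starts at the two partners' complex, in gas-phase electronic energy.

How high is the step? The computation yields a barrier of 22.8 kcal/mol. Just one starting arrangement and conformer of the partners was followed.

The blind guess of 24.0 kcal/mol for the barrier ended up 1.2 kcal/mol too high.

Beyond the barrier, the step has a reaction energy of -71.3 kcal/mol from the first minimum to the last.

What do the bonds look like at the saddle point? Here GFN2-xTB gave the Wiberg bond orders and the charges. You find a bond order of 0.30 for C7-N3 at the saddle point and a bond order of 0.25 for C2-N8. The old bonds of the two partners appear there as well, with a bond order of 2.56 for C2-C7, a bond order of 1.49 for N8-N6 and a bond order of 2.05 for N6-N3.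

Now the distances. The product has C7-N3 measuring 1.35 Å at the product end of the path and C2-N8 at 1.35 Å at the end of the path.

Back at the saddle point, the computed structure has C7-N3 of length 2.10 Å at the saddle point.

The guess of 2.05 Å for C7-N3 proved 0.05 Å too short.

And the other new bond? The same structure has C2-N8 of length 2.14 Å at the transition state.

The guess of 2.28 Å for C2-N8 came out 0.14 Å too long.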